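What did the forecaster think first, with nothing but the structures in view? Here is what lay on the desk, and I want you to read it the same way: `FC(F)(F)[C:3]([CH:8]=[CH2:9])=[CH2:7].CO/[CH:6]=[CH:1]/C=O>>CO[C@@H:6]1[CH2:7][C:3](C(F)(F)F)=[CH:8][CH2:9][C@H:1]1C=O`. As drawn, from left to right, this step is a Diels-Alder reaction. Partner A is `[CH2:9]=[CH:8][C:3](=[CH2:7])C(F)(F)F`, which bears C3, C7, C8 and C9, and partner B is `CO/[CH:6]=[CH:1]/C=O`, which bears C1 and C6. The forecaster reasoned that the trifluoromethyl group on C3 would drain electron density from partner A and leave it a poor nucleophile.

Before we go on, read the drawing with me. What must change? C9-C1 and C7-C6 form, C8-C3 rises to a double bond, C1-C6, C3-C7 and C9-C8 drop to single bonds, and a ring of six carbons closes. The methoxy group stands on C6 and the formyl group stands on C1, so you have a different group at each end of that double bond.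

Now follow the forecast through. The forecaster reasoned that the dominant polarization would run from C1 toward C9, the unsubstituted and more accessible end. C9-C1 should then be the shorter of the two forming bonds at the transition state. The trifluoromethyl group next to C7 should push the C7-C6 distance out further. The forecaster argued that trading two pi bonds for two sigma bonds would release plenty of energy, so the transition state should come early. What about the barrier? The forecaster reasoned that a mismatch between the partners would raise it. Partner A should be electron-poor, and the donor and acceptor on partner B should partly cancel. Dispersion attraction between the substituents should pull the barrier back down somewhat.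

Let us open the calculation. How long is one new bond at the saddle point? The optimised structure has C9-C1 at 2.38 Å at the transition state, against C9-C1 at 1.55 Å at the product end of the path. The blind forecast of 2.15 Å for C9-C1 at the transition state was 0.23 Å too short. And the other new bond? Here the same structure has C7-C6 at 2.04 Å, against C7-C6 at 1.55 Å at the product end of the path. The blind forecast of 2.40 Å for C7-C6 at the transition state was 0.36 Å too long. Put the two side by side for yourself: C9-C1 at the transition state, 2.38 Å, is longer than C7-C6, 2.04 Å.

How far have the bonds come? The charges are IAO charges and the bond orders are of Wiberg's kind, in the IAO basis, at B3LYP-D3(BJ)/def2-SVP. The forming pair stands at C9-C1 with a bond order of 0.32 at the transition state and C7-C6 with a bond order of 0.47. Inside partner A, you find C8-C3 with a bond order of 1.37, C9-C8 with a bond order of 1.51 and C3-C7 with a bond order of 1.38. Partner B contributes C1-C6 with a bond order of 1.30. Measured along the way to the product, C9-C1 has covered 33% of the way to its product bond order, and C7-C6 has covered 48% of the way to its product bond order. The two forming bonds have made 40% of their change in bond order on average. So what does the transition state look like? The blind forecast that the transition state would be early does not hold: the transition state is central. The path has a single stage.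

Now to the energies. Here the level is PBE0-D3(BJ)/def2-SVP//B3LYP-D3(BJ)/def2-SVP in the gas phase, energies are told in electronic energy and a barrier is measured from the separated molecules, save where something else is named. Between the two ends of the step, the calculation gives a -49.5 kcal/mol reaction energy at PBE0-D3(BJ)/def2-SVP//B3LYP-D3(BJ)/def2-SVP in the gas phase, in electronic energy, between the separate, relaxed molecules of the two sides. What do the frontier orbitals offer you? The gap from the HOMO of partner A to the LUMO of partner B at B3LYP-D3(BJ)/def2-SVP, 5.8 eV, is larger than the gap from the HOMO of partner B to the LUMO of partner A at B3LYP-D3(BJ)/def2-SVP, 5.2 eV. And how does the barrier break into parts? The 22.9 kcal/mol of electronic energy to distort partner A, the 15.1 kcal/mol of electronic energy to distort partner B and the electronic interaction energy of -22.1 kcal/mol between them add up to the barrier of 15.9 kcal/mol in electronic energy above the separated molecules at B3LYP-D3(BJ)/def2-SVP in the gas phase. Look at the two distortions on their own: the electronic distortion energy of partner A at B3LYP-D3(BJ)/def2-SVP in the gas phase, 22.9 kcal/mol, is larger than that of partner B, 15.1 kcal/mol. Finally, how high is the barrier? The climb comes out as a 13.7 kcal/mol barrier at PBE0-D3(BJ)/def2-SVP//B3LYP-D3(BJ)/def2-SVP in the gas phase, in electronic energy, above the separated molecules. The blind forecast of 15.0 kcal/mol for the barrier in electronic energy above the separated molecules at PBE0-D3(BJ)/def2-SVP//B3LYP-D3(BJ)/def2-SVP in the gas phase was 1.3 kcal/mol too high, which counts as a hit. On the same geometries the more reliable ωB97M-V/def2-TZVP gives this step a barrier of 23.3 kcal/mol and a reaction energy of -41.3 kcal/mol.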